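`CC(C)/[CH:1]=[S+:8]/[O-:9].C[C:7](C(F)F)=[CH2:3]`

Notes on this step, for later use. The reacting atoms make a ring of five: C1, S8, O9, C7, C3, and back to C1. The reaction as drawn:

`CC(C)/[CH:1]=[S+:8]/[O-:9].C[C:7](C(F)F)=[CH2:3]>>CC(C)[C@@H:1]1[S:8][O:9][C@:7](C)(C(F)F)[CH2:3]1`

The step drawn here, read from left to right, is a 1,3-dipolar cycloaddition of a sulfine (a thiocarbonyl oxide) to an alkene.

The left side. C1 carries an isopropyl group and one hydrogen and is double-bonded to S8. S8 bears the formal positive charge and is single-bonded to O9, which bears the formal negative charge. That makes C1, S8 and O9 a chain of three atoms with C1 and O9 as its two ends. The partner is an alkene: C3 is the methylene end, double-bonded to C7, and C7 carries a methyl group and a difluoromethyl group.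

The right side. The drawn product is a saturated five-membered ring with sulfur and oxygen as neighbours. Walking round it from C1, one meets S8, O9, C7 and C3. C1 keeps its isopropyl group, C7 keeps its methyl and difluoromethyl groups, and the formal charges are gone. C3 is now the ring methylene between C1 and C7. Two bonds form: C1-C3 is the new bond from the chain's carbon end to the methylene end, and O9-C7 is the new bond from the oxygen to the substituted alkene carbon. C1-S8 drops to a single bond, and C3-C7 drops to a single bond. C1 and C7 are both stereocentres in the product as drawn.

Now the open points. In how many stages does the path run? The path runs in one stage.

A note on conventions: what follows is electronic energy at B3LYP-D3(BJ)/def2-SVP in the gas phase wherever nothing else is named, with each barrier counted from the complex of the two partners. Likewise, the bond orders are of Wiberg's kind, in the IAO basis and the charges are IAO charges.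

The atoms to watch on the path are C1 and C3, then O9 and C7: at 26% of the stretch of the path in which the bonds change the electronic energy at B3LYP-D3(BJ)/def2-SVP in the gas phase is 10.7 kcal/mol above the complex of the two partners, with C1-C3 at 2.39 Å (bond order 0.19), O9-C7 at 2.42 Å (0.12).

Where on the path does the transition state lie? The transition state comes at 43% of the stretch of the path in which the bonds change.

How far have the bond changes come at that saddle point? Judged by how far the bond changes have come, the transition state is early.

And how high is it? The calculation gives a 13.0 kcal/mol barrier in electronic energy above the complex of the two partners at B3LYP-D3(BJ)/def2-SVP in the gas phase. Beside it stands a 21.0 kcal/mol barrier in electronic energy above the complex of the two partners at ωB97M-V/def2-TZVP//B3LYP-D3(BJ)/def2-SVP in the gas phase.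

Now back to C1-C3 and O9-C7, where at 97% of the stretch of the path in which the bonds change the electronic energy at B3LYP-D3(BJ)/def2-SVP in the gas phase is 24.9 kcal/mol below the complex of the two partners, with C1-C3 at 1.59 Å (bond order 0.98), O9-C7 at 1.63 Å (0.83).

At 97% of that stretch the path is not yet at its end: the energy there lies 12.7 kcal/mol above the minimum at the product end of the path. For the step as drawn, the calculation puts down a -37.6 kcal/mol reaction energy in electronic energy between the minima at the two ends of the path at B3LYP-D3(BJ)/def2-SVP in the gas phase. Oxidised sulfur needs a larger basis than def2-SVP. This step's reaction energy is better taken from ωB97M-V/def2-TZVP, which on the same geometries gives -31.8 kcal/mol.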